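The bonds to be made and broken stand in the reaction `Fc1ccccc1[C:5](=[CH2:7])/[CH:2]=[CH:3]\[CH3:4]>>Fc1ccccc1/[C:5]([CH3:7])=[CH:2]/[CH:3]=[CH2:4]`: H4-C7 forms and H4-C4 breaks. The step drawn here, read from left to right, is a [1,5]-sigmatropic hydrogen shift. The reactant `[CH2:7]=[C:5](/[CH:2]=[CH:3]\[CH3:4])c1ccccc1F` is an open-chain conjugated diene whose five chain carbons run C7, C5, C2, C3, C4. C7 is a methylene end with two hydrogens, doubly bonded to C5. C5 bears no hydrogen; besides C7 and C2 it carries a fluorophenyl group, a benzene ring with its fluorine on the ring carbon next to the point of attachment. The five chain carbons bear no heteroatom, and the one fluorine of the molecule stands on the ring. C2 and C3 carry one hydrogen each and are joined by the second double bond of the diene, across which C5 and C4 stand cis as drawn. C4 is a methyl carbon with three hydrogens, and H4 is one of them. The hydrogen H4 therefore passes between the two ends of the chain: H4-C7 forms at the methylene end and H4-C4 breaks at the methyl end. In the same step, C4-C3 rises to a double bond, C2-C5 rises to a double bond, C3-C2 drops to a single bond and C5-C7 drops to a single bond. The product `[CH2:4]=[CH:3]/[CH:2]=[C:5](\[CH3:7])c1ccccc1F` is again a conjugated diene. Its new features are a methyl group at C7, a methylene end at C4, and a double bond from C5 to C2 across which the fluorophenyl group and C3 stand trans as drawn. On geometries from B3LYP-D3(BJ)/def2-SVP throughout: electronic energies in the gas phase, with barriers from the reactant at its lowest located minimum. Between B3LYP/def2-SVP and B3LYP-D3(BJ)/def2-SVP this step's barrier moves by +0.6 kcal/mol: from 32.4 kcal/mol to 33.0 kcal/mol. In its class, 502 steps computed alike, the same change comes to -1.2 kcal/mol in the median and to between -2.9 kcal/mol and +0.6 kcal/mol in eight of ten: this step lies at the upper edge of that span. For a next step of this class computed alike: add the class's median to the barrier at B3LYP/def2-SVP and allow for 1.8 kcal/mol: so near the sum came to the barrier at B3LYP-D3(BJ)/def2-SVP in eight of ten or more of these steps. On this step itself 32.4 kcal/mol with the median added gives 31.2 kcal/mol, 1.8 kcal/mol from the 33.0 kcal/mol at B3LYP-D3(BJ)/def2-SVP: within that allowance.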